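At the reactant end of the path, every bond of the anion stands as drawn on the left of `CCOC(=O)c1c[c:4]2c(cc1F)[c:9]([C:2](=[O:10])[O-:5])[n:3][o:7]2>>CCOC(=O)c1c[c:4]([O-:7])c([C:9]#[N:3])cc1F.[C:2](=[O:10])=[O:5]`. The left side is a fused bicycle: a benzene ring shares C4 and its unlabelled neighbouring carbon with a five-membered ring. That five-membered ring is made up of C4, O7, N3, C9 and the unlabelled carbon. Within it, O7 is bonded to C4 and to N3, and N3 is bonded to C9. C9 bears a carboxylate group, whose carbon is C2 and whose two oxygens are O10 and O5; O5 carries the formal negative charge. The benzene ring also holds an ethyl ester group and a fluorine on neighbouring carbons, and the drawing leaves both of them unchanged.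

The right side shows two species. One is carbon dioxide, in which C2 is doubly bonded to both O5 and O10. The other keeps the benzene ring with its ester group and fluorine. In this species O7 is bonded to C4 alone and carries the formal negative charge, while C9 and N3 form a cyano group on the carbon next to C4. Two bonds break as drawn, C2-C9 and N3-O7, and no bond forms between atoms that were apart on the left. The five-membered ring is therefore absent on the right.

As drawn, from left to right, this step is a Kemp decarboxylation, in which a 1,2-benzisoxazole-3-carboxylate loses carbon dioxide as the N-O bond breaks, drawn as one step. What follows is electronic energy at B3LYP-D3(BJ)/ma-def2-SVP (with p functions on hydrogen) in a conductor-like polarizable continuum model of acetonitrile, with each barrier counted from the minimum at the reactant end of the path, wherever nothing else is named; the geometries were optimised in that medium too. Bond orders are Wiberg bond orders in the IAO basis. The path has a single stage.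

The atoms to look at along the path are C2 and C9 at the carboxylate group, and N3 and O7 in the five-membered ring. 25% into the stretch of the path in which the bonds change, the electronic energy at B3LYP-D3(BJ)/ma-def2-SVP (with p functions on hydrogen) in a conductor-like polarizable continuum model of acetonitrile stands at 13.4 kcal/mol above the minimum at the reactant end of the path; C2-C9 is 1.62 Å long (bond order 0.79), N3-O7 is 1.74 Å long (0.77). Where does the transition state lie? The transition state lies at 55% of the stretch of the path in which the bonds change. How high is the barrier to it? The calculation gives a 20.9 kcal/mol barrier at B3LYP-D3(BJ)/ma-def2-SVP (with p functions on hydrogen) in a conductor-like polarizable continuum model of acetonitrile, in electronic energy, above the minimum at the reactant end of the path, with a 28.7 kcal/mol barrier at ωB97M-V/def2-TZVP//B3LYP-D3(BJ)/ma-def2-SVP (with p functions on hydrogen) in a conductor-like polarizable continuum model of acetonitrile, in electronic energy, above the minimum at the reactant end of the path beside it. How far have the two breaking bonds gone by that point? The two breaking bonds have made 56% of their change in bond order at the transition state, on average: by that measure (under 40% early, over 60% late) it is central; where it lies on the way, in per cent of the stretch, is another measure. At the transition state the bonds to read are C2-C9 and N3-O7. 55% into the stretch of the path in which the bonds change, the electronic energy at B3LYP-D3(BJ)/ma-def2-SVP (with p functions on hydrogen) in a conductor-like polarizable continuum model of acetonitrile stands at 20.9 kcal/mol above the minimum at the reactant end of the path; C2-C9 is 1.82 Å long (bond order 0.49), N3-O7 is 2.09 Å long (0.37). The path goes on beyond the point at 55% of that stretch: the energy there is still 44.4 kcal/mol above the minimum at the product end of the path. The step has a -23.5 kcal/mol reaction energy at B3LYP-D3(BJ)/ma-def2-SVP (with p functions on hydrogen) in a conductor-like polarizable continuum model of acetonitrile, in electronic energy, between the minima at the two ends of the path.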